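Which groups sit at the reacting atoms of this step, and which bonds change between its two sides? Start from the drawing: `C[C:4](=[O:5])[C@H:6](C(F)(F)F)[SiH3:8]>>C/[C:4]([O:5][SiH3:8])=[CH:6]/C(F)(F)F`. The step drawn here, read from left to right, is a 1,3-shift of a silyl group from carbon to oxygen. The molecule on the left is a ketone. Its carbonyl carbon C4 carries a methyl group, a double bond to O5 and a single bond to C6. Next door, C6 is a stereocentre carrying the trifluoromethyl group, one hydrogen and the silyl group, whose silicon Si8 bears three hydrogens. The molecule on the right is a silyl enol ether. Si8-O5 is the new bond, and Si8-C6 is lost. C4-O5 drops to a single bond, and C6-C4 rises to a double bond. O5 is now an ether oxygen between C4 and Si8. As drawn, the methyl group on C4 and the trifluoromethyl group on C6 stand on opposite sides of that double bond. Electronic energies in the gas phase are used throughout; one set of geometries, optimised at B3LYP-D3(BJ)/def2-SVP, serves both levels; each reaction energy is taken between the reactant and the product, each at its lowest located minimum. This step's reaction energy reads -6.0 kcal/mol at B3LYP-D3(BJ)/def2-SVP and -9.0 kcal/mol at B3LYP-D3(BJ)/def2-TZVP; the shift is -3.0 kcal/mol. Among the 203 steps counted for this class, the same change of level shifts the reaction energy by -2.5 kcal/mol in the median, by -3.3 kcal/mol to -1.8 kcal/mol in eight of ten; among those counted, this step lies inside that span. As to a further step of the class, the class's rule gives that step's reaction energy at B3LYP-D3(BJ)/def2-TZVP as the one at B3LYP-D3(BJ)/def2-SVP less 2.5 kcal/mol; 0.8 kcal/mol is the margin, that span's farthest reach from its median; the margin tells how well the one level can stand in for the other in this class, not how accurate either is. This step by the rule: -6.0 kcal/mol less 2.5 kcal/mol comes to -8.5 kcal/mol; the calculation at B3LYP-D3(BJ)/def2-TZVP has -9.0 kcal/mol, 0.5 kcal/mol away, inside the margin.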